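Let's begin with what you can read straight off the drawing: `O=[C:1]=[CH:9]Br.COC(OC)[CH:8]=[O:3]>>COC(OC)[C@H:8]1[C@H:9](Br)[C:1](=O)[O:3]1`. The step drawn here, read from left to right, is a [2+2] cycloaddition of a ketene with a carbonyl compound to a beta-lactone. What sits at the reacting atoms? Take the ketene `O=[C:1]=[CH:9]Br`. C1 is its central carbon, with one double bond to C9 and a second double bond to an oxygen that carries no label. C9 is the terminal carbon, and it bears a bromine and one hydrogen. Now the partner, the aldehyde `COC([CH:8]=[O:3])OC`. Its carbonyl carbon, C8, carries one hydrogen and has a double bond to O3. The neighbour of C8 is a carbon that bears two methoxy groups and a hydrogen, and that carbon has no bond that changes in this step. So you have four reacting atoms, two from each molecule. Which bonds change? Two new bonds link the molecules: C9-C8 forms between the two carbons, and C1-O3 forms between the central carbon of the ketene and the aldehyde oxygen. The two double bonds at those atoms pay for this: C9-C1 drops to a single bond, and C8-O3 drops to a single bond. What is new in the product `COC(OC)[C@@H:8]1[O:3][C:1](=O)[C@H:9]1Br`? A ring of four atoms, running C1, C9, C8, O3 and back to C1. In it, C1 bears the unlabelled oxygen as a carbonyl group, C9 bears the bromine and its hydrogen, and C8 bears its hydrogen and the carbon with the two methoxy groups.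

The geometries come from B3LYP-D3(BJ)/def2-SVP; the barriers, electronic energies in the gas phase, count from the separated molecules. From B3LYP-D3(BJ)/def2-SVP to B3LYP-D3(BJ)/def2-TZVP this step's barrier goes from 11.4 kcal/mol to 14.6 kcal/mol: by +3.2 kcal/mol. That move has a median of +3.0 kcal/mol in its class (357 steps computed alike) and runs from +2.2 kcal/mol to +4.1 kcal/mol in eight of ten: this step lies inside that span. Add the class's median to a barrier at B3LYP-D3(BJ)/def2-SVP: in eight of ten or more of these steps the sum lay within 1.1 kcal/mol of the barrier at B3LYP-D3(BJ)/def2-TZVP; on a next step of the class allow for as much. This step's own sum, 14.4 kcal/mol, misses its barrier at B3LYP-D3(BJ)/def2-TZVP by 0.2 kcal/mol: within the allowance.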